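On seeing the structures, the forecaster thought of two molecules that would join across a chain of three atoms on one side and a double bond on the other. As drawn, partner A is `[CH2:6]=[N+:2]([O-:4])CC(=O)OC`, which bears N2, O4 and C6, and partner B is `[CH2:9]=[CH:7]CC#N`, which bears C7 and C9. In partner A the nitrogen N2 carries a formal positive charge, O4 a formal negative one, and C6 is an unsubstituted methylene end; the ester group hangs on a further methylene at N2. In partner B the cyano group is separated from the double bond by one methylene. The labelled reaction is `COC(=O)C[N+:2](=[CH2:6])[O-:4].N#CC[CH:7]=[CH2:9]>>COC(=O)C[N:2]1[CH2:6][C@@H:7](CC#N)[CH2:9][O:4]1`. Two bonds form, C6-C7 and O4-C9. The product holds a ring of five atoms, in which C7 bears the cyanomethyl group.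

The forecaster reasoned that the cyano group, one carbon away from the double bond, would act on it only by mild induction. The forecaster mistook the carbon end of partner A for the more nucleophilic end, which in a nitrone such as this is the oxygen, and argued that C7 should carry the substituent able to steady a charge as it builds. The carbon-carbon contact was therefore expected to be the shorter of the two at the saddle point, and the carbon-oxygen contact was expected to be the longer. The forecaster inferred that the difference between the two lengths should stay small, since the polarisation by the distant cyano group should be weak. The forecaster judged that both new bonds would still be long and that the ring would still be open, so that the transition state should be early. For the barrier, the forecaster assumed that the electronic part would be small, and that the entropy lost when two partners join should add to it in free energy. The forecaster thought that the ester group would take no part and that the exo approach should bring no further cost.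

The geometry comes next. In the optimised exo saddle point the reacting atoms form a ring of five atoms, and the path has a single stage. The carbon-carbon contact is found as C6-C7 at 2.18 Å at the transition state, against C6-C7 at 1.55 Å at the product end of the path. The blind forecast of 2.20 Å for C6-C7 at the transition state came out 0.02 Å too long, which counts as a hit. The second contact appears as O4-C9 at 2.11 Å, and the finished ring has O4-C9 at 1.43 Å at the product end of the path. On this carbon-oxygen distance, the blind forecast of 2.35 Å for O4-C9 at the transition state came out 0.24 Å too long. The guess that the carbon-carbon contact would be the shorter of the two did not hold.

How far the bonding itself has come is a separate question from the distances. For what follows, the charges are IAO charges and the bond orders are of Wiberg's kind, in the IAO basis, at B3LYP-D3(BJ)/def2-SVP. Of the two new bonds, the bond order of C6-C7 at the transition state, 0.40, and that of O4-C9, 0.36, are about the same. Within partner A the saddle point shows a bond order of 1.36 for C6-N2 at the transition state and a bond order of 1.22 for N2-O4; the double bond of partner B stands at a bond order of 1.53 for C7-C9. Counted as progress, the two forming bonds have made 39% of their change in bond order on average, and the analysis assigns a synchronicity of 0.97 at the transition state. As to the position on the path, the blind forecast that the transition state would be early holds: the transition state is early.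

The orbitals of the separate molecules tell which pairing lies closer: the gap from the HOMO of partner A to the LUMO of partner B at B3LYP-D3(BJ)/def2-SVP, 5.8 eV, is smaller than the gap from the HOMO of partner B to the LUMO of partner A at B3LYP-D3(BJ)/def2-SVP, 7.0 eV.

The energies remain. Their convention is this: barriers are counted from the complex of the two partners; unless something else is named they are given in free energy (harmonic, 1 M), in the gas phase, at ωB97M-V/def2-TZVP//B3LYP-D3(BJ)/def2-SVP. Bending the two molecules into their shapes at the saddle point has a price, and the electronic distortion energy of partner A at B3LYP-D3(BJ)/def2-SVP in the gas phase, 15.0 kcal/mol, is larger than that of partner B, 9.5 kcal/mol. Against this cost stands an electronic interaction energy of -18.8 kcal/mol between the two distorted partners at the transition state at B3LYP-D3(BJ)/def2-SVP in the gas phase. The end of the path is reached with a reaction energy of -22.2 kcal/mol in free energy (harmonic, 1 M) between the minima at the two ends of the path at ωB97M-V/def2-TZVP//B3LYP-D3(BJ)/def2-SVP in the gas phase. On the geometry's own functional the calculation finds a barrier in free energy (harmonic, 1 M) above the complex of the two partners at B3LYP-D3(BJ)/def2-SVP in the gas phase that comes to 20.0 kcal/mol. The reference treatment yields a barrier in free energy (harmonic, 1 M) above the complex of the two partners at ωB97M-V/def2-TZVP//B3LYP-D3(BJ)/def2-SVP in the gas phase that comes to 22.9 kcal/mol. The blind forecast of 22.0 kcal/mol for the barrier in free energy (harmonic, 1 M) above the complex of the two partners at ωB97M-V/def2-TZVP//B3LYP-D3(BJ)/def2-SVP in the gas phase came out 0.9 kcal/mol too low, which counts as a hit.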